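Start with the drawing, `COc1ccc([C:3](=[O:8])[CH2:1][SiH3:5])cc1>>COc1ccc([C:3]([O:8][SiH3:5])=[CH2:1])cc1`, and read off what sits where. On the left, the silyl group is bonded to C1, a methylene carbon. C1 is joined to C3, the carbonyl carbon. C3 carries O8 through a double bond and, on its other side, a benzene ring with a methoxy group at the opposite position. And on the right, where has the silicon gone? It stands on O8, and C1 has become a methylene end. So Si5-O8 forms and Si5-C1 breaks, while C1-C3 rises to a double bond and C3-O8 drops to a single bond.

As drawn, from left to right, this step is a 1,3-shift of a silyl group from carbon to oxygen.

The saddle point of this step and the minima on both sides were optimised at B3LYP-D3(BJ)/def2-SVP. Every other level you meet in this case is a single point on those structures. That leaves you with some open questions. How high is the barrier? What does a change of level do to that number? And what sign does the reaction energy carry at each level?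

From here on, what follows is electronic energy at B3LYP-D3(BJ)/def2-SVP in the gas phase, with each barrier counted from the reactant at its lowest located minimum, wherever nothing else is named.

Take the shifts ahead of the barriers themselves, and take the levels in the order their names suggest. What comes of a new basis set, with the same functional kept? With B3LYP-D3(BJ)/def2-SVP as the reference, B3LYP-D3(BJ)/6-31G(d)//B3LYP-D3(BJ)/def2-SVP gives a barrier, counted from the reactant at its lowest located minimum, that is 1.3 kcal/mol lower, in electronic energy in the gas phase. Now change both the functional and the basis set: what happens then? With B3LYP-D3(BJ)/def2-SVP as the reference, M06-2X/def2-TZVP//B3LYP-D3(BJ)/def2-SVP gives a barrier, counted from the reactant at its lowest located minimum, that is 3.7 kcal/mol lower, in electronic energy in the gas phase. And with a third functional, on another basis set again? With B3LYP-D3(BJ)/def2-SVP as the reference, ωB97X-D/6-311+G(d,p)//B3LYP-D3(BJ)/def2-SVP gives a barrier, counted from the reactant at its lowest located minimum, that is 1.7 kcal/mol higher, in electronic energy in the gas phase.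

With the shifts in hand, you can ask for the barriers themselves, in the same order of levels. Keeping the structures of the saddle point and of the minima on both sides as B3LYP-D3(BJ)/def2-SVP gave them, the barrier in electronic energy above the reactant at its lowest located minimum in the gas phase is 29.6 kcal/mol at B3LYP-D3(BJ)/def2-SVP, 28.3 kcal/mol at B3LYP-D3(BJ)/6-31G(d), 25.9 kcal/mol at M06-2X/def2-TZVP and 31.3 kcal/mol at ωB97X-D/6-311+G(d,p).

Now turn to the two ends of the path, again level by level, in the same order. For the reactant and the product, the calculation gives a -3.1 kcal/mol reaction energy between the reactant and the product, each at its lowest located minimum, in electronic energy at B3LYP-D3(BJ)/def2-SVP in the gas phase. Next comes a -1.8 kcal/mol reaction energy between the reactant and the product, each at its lowest located minimum, in electronic energy at B3LYP-D3(BJ)/6-31G(d)//B3LYP-D3(BJ)/def2-SVP in the gas phase. Then you have a -9.5 kcal/mol reaction energy between the reactant and the product, each at its lowest located minimum, in electronic energy at M06-2X/def2-TZVP//B3LYP-D3(BJ)/def2-SVP in the gas phase. The series closes with a -0.5 kcal/mol reaction energy between the reactant and the product, each at its lowest located minimum, in electronic energy at ωB97X-D/6-311+G(d,p)//B3LYP-D3(BJ)/def2-SVP in the gas phase.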